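Start with the bonds to be made and broken, by their atom labels, on the reaction as drawn: `O=C(c1cccc([C:1]#[N+:6][S-:4])c1)C(F)(F)F.N#C[C:3]#[C:7]C#N>>N#C[c:3]1[c:1](-c2cccc(C(=O)C(F)(F)F)c2)[n:6][s:4][c:7]1C#N`. The step drawn here, read from left to right, is a 1,3-dipolar cycloaddition of a nitrile sulfide to an alkyne.

C1-C3 forms and S4-C7 forms: those are the two new bonds, and each ties one partner to the other. Nothing is marked to break outright. C1-N6 is drawn as a triple bond in the starting nitrile sulfide, and in the product it is a bond inside the ring. C3-C7 is drawn as the triple bond of the alkyne, and in the product it too is a bond inside the ring. Both pairs of atoms stay joined.

Now the molecules, as a chemist reads them off the drawing. The nitrile sulfide is built on a benzene ring with two groups set meta to each other, one ring carbon between them. One group is the reacting unit, a chain of three atoms: C1, N6 and S4. C1 is the carbon bonded to the benzene ring, N6 carries the formal plus charge, and S4, at the end of the chain, carries the formal minus charge. The other group is a trifluoroacetyl group, a ketone carbonyl with a trifluoromethyl group on it. None of the bonds on the list touches that ketone.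

The alkyne is dicyanoacetylene. C3 and C7 each carry a cyano group, so the two ends of the alkyne are alike as drawn. At the reacting atoms, then, C1 bears the aryl ring, C3 and C7 bear cyano groups, and N6 and S4 bear no substituent.

The product is an isothiazole, a five-membered ring with sulfur and nitrogen bonded to each other. Going round it, the atoms run C1, C3, C7, S4, N6 and back to C1, and the formal charges are gone. C1 keeps its aryl ring and stands next to N6 and to C3. C7 keeps its cyano group and stands next to S4. The two cyano groups end up on neighbouring ring carbons.

A bond's progress is the share made of its change in Wiberg bond order from end to end of the path; the energies, electronic, in the gas phase, at B3LYP-D3(BJ)/def2-SVP, count from the complex of the two partners. The barrier comes to 9.7 kcal/mol, the reaction energy to -69.4 kcal/mol. At the saddle point C1-C3 measures 2.42 Å (bond order 0.19) and S4-C7 measures 2.50 Å (bond order 0.30). There the two forming bonds have come 20% of their way on the mean; in its class, 205 steps computed alike, the median is 18% and eight of ten lie between 16% and 20%: this step lies at the upper edge of that span, within a point of its end. Up to a reaction energy of -75.4 kcal/mol, their median, these steps make up the more downhill half, with saddle points at a median of 17%; the other half at 19%: in this class the bonds have come less far at the saddle points of the more downhill steps; this step is of the less downhill half. The 87 classes computed alike, cut in three by their median reaction energies: in the most downhill third (-107.9 kcal/mol to -31.5 kcal/mol) the classes' saddle points lie at a median of 27%, in the middle third at 39%, in the third at the uphill end (-9.5 kcal/mol to +39.7 kcal/mol) at 51%; this step's class, at -75.4 kcal/mol, is of the first third; for related steps textbooks know this direction, the more downhill the earlier the saddle point, as the Hammond postulate. In this step's class the bonds have come within 2 points of the class's median in eight of ten or more of the steps: so much to allow for on a next step of the class; less far the more downhill that next step is. On the same geometries the more reliable ωB97M-V/def2-TZVP gives this step a reaction energy of -83.5 kcal/mol. At ωB97M-V/def2-TZVP the median reaction energy for this step's class would be about -83 kcal/mol in place of -75.4 kcal/mol.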